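`Br[C:5]([CH:9]=[CH2:4])=[CH2:2].CCC/[CH:1]=[N:6]/C`

Start with what hangs on the reacting atoms. The diene carries a bromine on C5, and C5 also holds the methylene end C2 and the vinyl carbon C9. The imine has a propyl chain on its carbon C1 and a methyl group on its nitrogen N6. The reaction as drawn is `Br[C:5]([CH:9]=[CH2:4])=[CH2:2].CCC/[CH:1]=[N:6]/C>>CCC[C@H:1]1[CH2:2][C:5](Br)=[CH:9][CH2:4][N:6]1C`. The step drawn here, read from left to right, is a hetero-Diels-Alder reaction of a diene with a heterodienophile. The new bonds are C2-C1 and C4-N6, and they close a six-membered ring that keeps the bromine on C5. C5-C9 rises to a double bond. C2-C5, C9-C4 and C1-N6 each drop to a single bond.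

The forecaster judged the imine a poor partner with no electron-withdrawing group on carbon or nitrogen. It thought the bromine on C5 would change the diene only slightly. The propyl and methyl groups should get in the way at the new bonds. The forecaster expected a barrier above that of an activated dienophile. The forecaster reasoned that two pi bonds would give way to two sigma bonds and a new ring. It expected a little less energy released than in an all-carbon cycloaddition because a carbon-nitrogen double bond should be stronger relative to its single bond.

The calculation follows the exo transition state. Unless something else is named, an energy here is an electronic energy at ωB97M-V/def2-TZVP on geometries from B3LYP-D3(BJ)/def2-SVP in the gas phase and a barrier is counted from the separated molecules. On that footing the step faces a barrier of 22.1 kcal/mol at ωB97M-V/def2-TZVP//B3LYP-D3(BJ)/def2-SVP in the gas phase, in electronic energy, above the separated molecules. The blind forecast of 28.0 kcal/mol for the barrier in electronic energy above the separated molecules at ωB97M-V/def2-TZVP//B3LYP-D3(BJ)/def2-SVP in the gas phase came out 5.9 kcal/mol too high.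

That one saddle point carries other figures too. Zero-point energy is the vibrational energy that a molecule keeps even at absolute zero. With that term included, the step shows a barrier of 24.0 kcal/mol at ωB97M-V/def2-TZVP//B3LYP-D3(BJ)/def2-SVP in the gas phase, in electronic energy with zero-point energy, above the separated molecules. Enthalpy gives a barrier of 23.3 kcal/mol at ωB97M-V/def2-TZVP//B3LYP-D3(BJ)/def2-SVP in the gas phase, in enthalpy, above the separated molecules. Free energy brings a barrier of 37.0 kcal/mol at ωB97M-V/def2-TZVP//B3LYP-D3(BJ)/def2-SVP in the gas phase, in free energy (harmonic, 1 atm), above the separated molecules. Treating the low modes after Grimme gives a barrier of 37.9 kcal/mol at ωB97M-V/def2-TZVP//B3LYP-D3(BJ)/def2-SVP in the gas phase, in free energy (low modes after Grimme, 1 atm), above the separated molecules. Changing the standard state leaves us with a barrier of 35.1 kcal/mol at ωB97M-V/def2-TZVP//B3LYP-D3(BJ)/def2-SVP in the gas phase, in free energy (harmonic, 1 M), above the separated molecules. The same change with the Grimme treatment leaves a barrier of 36.0 kcal/mol at ωB97M-V/def2-TZVP//B3LYP-D3(BJ)/def2-SVP in the gas phase, in free energy (low modes after Grimme, 1 M), above the separated molecules.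

Then there is the question of where the count starts, since the two partners can first settle into a complex. Electronic energy on that count gives a barrier of 24.3 kcal/mol at ωB97M-V/def2-TZVP//B3LYP-D3(BJ)/def2-SVP in the gas phase, in electronic energy, above the complex of the two partners. Free energy on the same count gives a barrier of 30.2 kcal/mol at ωB97M-V/def2-TZVP//B3LYP-D3(BJ)/def2-SVP in the gas phase, in free energy (harmonic, 1 M), above the complex of the two partners.

How far apart do the two zeros lie? Counted from the complex of the two partners the barrier in electronic energy at B3LYP-D3(BJ)/def2-SVP in the gas phase is 2.8 kcal/mol higher than counted from the separated molecules. The depth of the complex is no sharp number here: in a double-zeta basis close partners borrow each other's basis functions, and that lowers both the complex and the transition state by a few kcal/mol against the separated molecules.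

Now for where the step leads. The two ends of the path show a -32.2 kcal/mol reaction energy at ωB97M-V/def2-TZVP//B3LYP-D3(BJ)/def2-SVP in the gas phase, in electronic energy, between the minima at the two ends of the path. The geometry method shows a -31.4 kcal/mol reaction energy at B3LYP-D3(BJ)/def2-SVP in the gas phase, in electronic energy, between the minima at the two ends of the path. The separate molecules show a -34.4 kcal/mol reaction energy at ωB97M-V/def2-TZVP//B3LYP-D3(BJ)/def2-SVP in the gas phase, in electronic energy, between the separate, relaxed molecules of the two sides. The blind forecast of -31.0 kcal/mol for the reaction energy in electronic energy between the separate, relaxed molecules of the two sides at ωB97M-V/def2-TZVP//B3LYP-D3(BJ)/def2-SVP in the gas phase came out 3.4 kcal/mol too high.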